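Which groups sit on or next to the reacting atoms in `CCOC(=O)[C:10]1=[CH:9][CH:7]=[C:1](C)[CH2:4][S:8](=O)(=O)[CH2:2]1>>CCOC(=O)[C:10](/[CH:9]=[CH:7]\[C:1](C)=[CH2:4])=[CH2:2].O=[S:8]=O`?

The step drawn here, read from left to right, is a cheletropic loss of sulfur dioxide from a 2,7-dihydrothiepine 1,1-dioxide to a hexa-1,3,5-triene whose middle double bond is cis along the chain.

What surrounds the sulfur? S8 stands in a ring of seven atoms and carries two oxygens. Its two ring neighbours are the methylene carbons C2 and C4, each with two hydrogens. C2 is bonded to C10, which bears the ethyl ester group and no hydrogen. C4 is bonded to C1, which bears a methyl group and no hydrogen.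

Where do the double bonds of the reactant lie? The ring holds two of them, C9-C10 and C1-C7, joined through the single bond C7-C9. C7 and C9 each bear one hydrogen. The ester group thus stands on a double-bonded carbon next to C2, and the methyl group on a double-bonded carbon next to C4.

Which bonds break? Two bonds break, C4-S8 and C2-S8, both at the sulfur. S8 departs with its two oxygens as sulfur dioxide, and the ring is open.

What is new in the product? The six former ring carbons form an open chain with three double bonds. C4-C1 rises to a double bond, C7-C9 rises to a double bond, and C10-C2 rises to a double bond, while C1-C7 and C9-C10 each drop to a single bond. C2 and C4 now bear no sulfur and stand as the two methylene ends of the chain.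

Barriers from the reactant at its lowest located minimum, in electronic energy, in the gas phase, on geometries optimised at B3LYP-D3(BJ)/def2-SVP.

At M06-2X/def2-TZVP this step's barrier is 35.1 kcal/mol, at ωB97M-V/def2-TZVP 37.8 kcal/mol: a move by +2.7 kcal/mol. For that change the class's median is +2.7 kcal/mol over 109 steps computed alike; eight of ten lie between +2.5 kcal/mol and +3.0 kcal/mol; this step lies inside that span. An estimate for a next step of the class computed alike: its barrier at M06-2X/def2-TZVP and the class's median on top, 0.3 kcal/mol either way, for the barrier at ωB97M-V/def2-TZVP; eight of ten or more of the counted steps bear that out. Taken as it is, this step's barrier at M06-2X/def2-TZVP misses the one at ωB97M-V/def2-TZVP by 2.7 kcal/mol; adding the median gives 37.8 kcal/mol and leaves 0.0 kcal/mol: within the allowance. The 109 steps counted include this step.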